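The reaction as drawn is `CO[c:6]1o[cH:8][cH:1][cH:2]1.C/[N:5]=[CH:3]/C1OCCO1>>CO[C@@:6]12O[C@@H:8]([CH:1]=[CH:2]1)[C@H:3](C1OCCO1)[N:5]2C`. What sits where? In the furan ring, C6 carries the methoxy group and stands next to the ring oxygen; C8, on the other side of that oxygen, carries hydrogen alone. In the second molecule, N5 carries a methyl group, and C3 carries hydrogen and a ring of five atoms with two oxygens in it. C3 and N5 are joined by a double bond. What must change can be read from the two sides: C8-C3 forms and C6-N5 forms. C3-N5 drops to a single bond, C8-C1 and C2-C6 each drop to a single bond, and C1-C2 rises to a double bond. As drawn, from left to right, this step is a hetero-Diels-Alder reaction of a diene with a heterodienophile.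

Two questions remain open. How high is the barrier, and how much does that number depend on the level at which it is counted? The saddle point and the minima on both sides were optimised at B3LYP-D3(BJ)/def2-SVP. What follows is electronic energy at B3LYP-D3(BJ)/def2-SVP in the gas phase, with each barrier counted from the separated molecules, wherever nothing else is named. On that footing the calculation arrives at a 13.6 kcal/mol barrier at B3LYP-D3(BJ)/def2-SVP in the gas phase, in electronic energy, above the separated molecules.

A sceptic asks next what the same structures yield at other levels. The first single point yields a 10.0 kcal/mol barrier at PBE0-D3(BJ)/def2-SVP//B3LYP-D3(BJ)/def2-SVP in the gas phase, in electronic energy, above the separated molecules. Changing the basis set with that same functional brings a 15.2 kcal/mol barrier at PBE0-D3(BJ)/def2-TZVP//B3LYP-D3(BJ)/def2-SVP in the gas phase, in electronic energy, above the separated molecules. A change of functional, back on the first basis set, brings a 15.4 kcal/mol barrier at ωB97X-D/def2-SVP//B3LYP-D3(BJ)/def2-SVP in the gas phase, in electronic energy, above the separated molecules. The second basis set with this functional yields a 21.2 kcal/mol barrier at ωB97X-D/def2-TZVP//B3LYP-D3(BJ)/def2-SVP in the gas phase, in electronic energy, above the separated molecules.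

And what of the product side, which the barrier says nothing about? The geometry's own level has a -11.4 kcal/mol reaction energy at B3LYP-D3(BJ)/def2-SVP in the gas phase, in electronic energy, between the separate, relaxed molecules of the two sides. In the same order as before, the single points bring a -20.0 kcal/mol reaction energy at PBE0-D3(BJ)/def2-SVP//B3LYP-D3(BJ)/def2-SVP in the gas phase, in electronic energy, between the separate, relaxed molecules of the two sides. Then comes a -13.7 kcal/mol reaction energy at PBE0-D3(BJ)/def2-TZVP//B3LYP-D3(BJ)/def2-SVP in the gas phase, in electronic energy, between the separate, relaxed molecules of the two sides. The next single point has a -17.2 kcal/mol reaction energy at ωB97X-D/def2-SVP//B3LYP-D3(BJ)/def2-SVP in the gas phase, in electronic energy, between the separate, relaxed molecules of the two sides. The remaining one has a -10.2 kcal/mol reaction energy at ωB97X-D/def2-TZVP//B3LYP-D3(BJ)/def2-SVP in the gas phase, in electronic energy, between the separate, relaxed molecules of the two sides.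

One thing is still to be pinned down: what separates each barrier from the one at the geometry's own level, and in which direction? Taking the levels in the same order, from B3LYP-D3(BJ)/def2-SVP to PBE0-D3(BJ)/def2-SVP//B3LYP-D3(BJ)/def2-SVP the barrier, counted from the separated molecules, falls by 3.6 kcal/mol; both barriers are in electronic energy in the gas phase. For the second single point, from B3LYP-D3(BJ)/def2-SVP to PBE0-D3(BJ)/def2-TZVP//B3LYP-D3(BJ)/def2-SVP the barrier, counted from the separated molecules, rises by 1.6 kcal/mol; both barriers are in electronic energy in the gas phase. For the third, from B3LYP-D3(BJ)/def2-SVP to ωB97X-D/def2-SVP//B3LYP-D3(BJ)/def2-SVP the barrier, counted from the separated molecules, rises by 1.8 kcal/mol; both barriers are in electronic energy in the gas phase. And for the fourth, from B3LYP-D3(BJ)/def2-SVP to ωB97X-D/def2-TZVP//B3LYP-D3(BJ)/def2-SVP the barrier, counted from the separated molecules, rises by 7.6 kcal/mol; both barriers are in electronic energy in the gas phase.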